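`FC(F)(F)[C:8]1=[C:1](c2ccccc2)[CH2:5][N:4]=[N:3][CH2:2]1`

What becomes of the bonds C5-N4 and C2-N3 in `FC(F)(F)[C:8]1=[C:1](c2ccccc2)[CH2:5][N:4]=[N:3][CH2:2]1>>FC(F)(F)[C:8]([C:1](c1ccccc1)=[CH2:5])=[CH2:2].[N:4]#[N:3]`, and what is made in their place?

The step drawn here, read from left to right, is a retro-Diels-Alder loss of dinitrogen from a 3,6-dihydropyridazine to a diene.

Let us take the left side atom by atom. The reactant is a single six-membered ring. Reading round it from C8, we meet C1, C5, N4, N3 and C2, and C2 closes back onto C8. The ring holds two double bonds, C1-C8 and N3-N4, and the methylene carbons C5 and C2 stand between them, each joined to one nitrogen. C1 carries a phenyl group, and C8 carries a trifluoromethyl group. C5 and C2 each carry two hydrogens.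

Now to your question. C5-N4 and C2-N3 are the two bonds that break, and with them the ring is gone, which leaves two separate molecules on the right side. One product is dinitrogen, made of N3 and N4 alone: the N3-N4 bond, double in the ring, is a triple bond here. The other product is an open chain of four carbons in the order C5, C1, C8, C2. C5-C1 rises to a double bond. C8-C2 rises to a double bond. C1-C8 drops to a single bond, and it is the link between those two double bonds. C5 and C2 are the methylene ends of the diene, and C1 and C8, which carry the substituents, are its inner carbons.

The comparison is of electronic energies in the gas phase; by reaction energy is meant the difference between the separate, relaxed molecules of the two sides; the geometries come from B3LYP-D3(BJ)/def2-SVP and stay the same at both levels.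

The reaction energy of this step is -29.3 kcal/mol at B3LYP-D3(BJ)/def2-SVP, -35.8 kcal/mol at ωB97M-V/def2-TZVP; that is a shift of -6.5 kcal/mol.

Within the class, over 345 counted steps, the shift has a median of -5.0 kcal/mol, eight of ten from -6.5 kcal/mol to -3.4 kcal/mol; among those counted, this step lies at the lower end of that span.

For a further step of this class, take 5.0 kcal/mol off the value at B3LYP-D3(BJ)/def2-SVP, and the result estimates that step's reaction energy at ωB97M-V/def2-TZVP, usually to within 1.6 kcal/mol, as far as that span reaches from the median; the margin is on the shift between the two levels alone, not on how accurate either level is.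

Applied to this step, the rule turns -29.3 kcal/mol into -34.3 kcal/mol (less 5.0 kcal/mol); the calculation at ωB97M-V/def2-TZVP has -35.8 kcal/mol; the two values lie 1.5 kcal/mol apart, inside the margin.

How often such an estimate holds was counted on some computed cases of the class; for further cases it may hold less often.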